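What sits on and next to the reacting atoms? The step as drawn is `CCC/[CH:7]=[CH:4]\[CH2:8][O:6][CH:5]=[CH2:3]>>CCC[C@H:7]([CH2:3][CH:5]=[O:6])[CH:4]=[CH2:8]`. In the reactant `[CH2:3]=[CH:5][O:6][CH2:8]/[CH:4]=[CH:7]\CCC`, the oxygen O6 links two carbon fragments. On one side it carries a vinyl group: C5 bears one hydrogen and is doubly bonded to the terminal methylene C3. On the other side it carries the methylene C8, which is joined to C4, and C4 is doubly bonded to C7. C7 bears the propyl group, the one substituent other than hydrogen on these atoms. As drawn, the propyl group and C8 stand cis across that double bond. The reactant is thus an allyl vinyl ether with no formal charge on any atom.

What has changed at the other end? The product `[CH2:8]=[CH:4][C@@H:7]([CH2:3][CH:5]=[O:6])CCC` is an aldehyde: C5 is now doubly bonded to O6 and singly bonded to C3. C3 has become a methylene between C5 and C7. C7 now bears three carbon groups, namely the propyl group, C3 and C4, and the drawing gives it a defined configuration. C4 and C8 make up a terminal vinyl group. Reactant and product are isomers, and neither has a ring as drawn.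

Which bonds does that require? Read along the reactant, the reacting atoms make an open chain: C3, C5, O6, C8, C4, C7. Both ends of this chain are carbons of double bonds, and they become joined: C3-C7 forms. The central link of the chain is lost: O6-C8 breaks. That is one bond made and one broken, and the two double bonds of the reactant have moved one position along the chain. At the saddle point the reacting atoms form a ring of six atoms, in a chair.

How high is the barrier at this saddle point?

Each number in a solvent rests on single points at the gas-phase geometries, in electronic energy at B3LYP-D3(BJ)/def2-SVP, and is set against the gas phase; the barrier is counted from the minimum at the reactant end of the path; up to 0.5 kcal/mol counts as about the same. For this chair the calculation finds a barrier of 26.8 kcal/mol in the gas phase. In acetonitrile the conductor-like model lowers the barrier by 0.8 kcal/mol and SMD lowers it by 0.3 kcal/mol: the second counts as about the same as in the gas phase. In toluene the conductor-like model lowers the barrier by 0.4 kcal/mol and SMD lowers it by 0.2 kcal/mol: both count as about the same as in the gas phase. In the conductor-like model the barrier comes out about the same in acetonitrile and in toluene: 0.4 kcal/mol apart.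

By charge is meant the IAO charge. The labelled atoms are C3, C5, O6, C8, C4 and C7 of the chain as drawn: at them C3-C7 forms, O6-C8 breaks, C5-O6 rises to a double bond, C8-C4 rises to a double bond, C3-C5 drops to a single bond and C4-C7 drops to a single bond. The labelled atoms bear 0.15 e more charge, whatever its sign, at the transition state than at the reactant end of the path. In every 100 steps computed alike whose labelled atoms bear over 0.10 e more charge, signs aside, at the transition state, acetonitrile in the conductor-like model lowers the barrier in 71, raises it in 9 and leaves it about the same in 20: this step belongs to the 71 with the lower barrier; in SMD acetonitrile leaves this step's barrier about the same.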